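The groups around the reacting atoms can be read straight off the drawing: `c1c(C#N)c(OCCC)ccc1-n1cc(nn1)[C:6]([O-:2])=O.[CH3:5][Br:1]>>O=[C:6](c1nnn(c1)-c1cc(C#N)c(cc1)OCCC)[O:2][CH3:5].[Br-:1]`. In the substrate, O2 is the charged oxygen of a carboxylate on C6, and C6 sits on a triazole ring. That ring bears an aryl ring with a cyano group and a propoxy group. In the bromomethane, C5 carries three hydrogens and Br1. On the right stand a neutral methyl ester and bromide. One bond forms, O2-C5, and one breaks, C5-Br1. The step is a substitution of halide by a carboxylate.

The forecaster reasoned that sharing the charge over two oxygens would make O2 a rather weak nucleophile for an anion. The forecaster thought that the triazole ring and its aryl group would weaken it further by drawing density away. Bromide should be a very good leaving group. The forecaster argued that attraction between ion and dipole would stabilise the two partners before reaction. It expected a barrier above that of a hard, localized anion and below those of neutral nucleophiles. The forecaster expected the step to release energy since a neutral ester would form and the charge would move onto bromide. It expected a somewhat early transition state from this, but it also reasoned that a delocalized nucleophile would have to come fairly close before passing charge. The forecaster pictured C5-Br1 as stretched there and O2-C5 as well above its final length.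

In the optimised structures, the breaking bond appears as C5-Br1 at 1.97 Å at the start of the path beside a C5-Br1 separation of 2.39 Å in the transition structure. The forecast of 2.35 Å for C5-Br1 ended up 0.04 Å too short. For the forming bond, the computation finds O2-C5 measuring 2.01 Å in the transition structure beside O2-C5 at 1.42 Å at the path's product end. The blind guess of 2.05 Å for O2-C5 in the transition structure came out 0.04 Å too long.

Charges and Wiberg bond orders are those of GFN2-xTB. How far have the two drawn bonds changed at the transition state? The structure there has an O2-C5 bond order of 0.33 at the saddle and a C5-Br1 bond order of 0.56. The carbon-oxygen bond of the carboxylate appears as a C6-O2 bond order of 1.36. Where does the charge go between the partners? The substrate has given up charge at the saddle point, and the bromomethane has taken up charge at the transition state.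

Now the energy. Both energies and geometries were computed with OrbMol v2, a neural network potential. Gas-phase electronic energy is meant, counted from the complex of both partners, where nothing else is named. The calculation finds a barrier that comes to 13.0 kcal/mol. The blind guess of 14.0 kcal/mol for the barrier ended up 1.0 kcal/mol too high. The path began from one initial conformer. The potential was fitted to ωB97M-V/def2-TZVPD.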